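The one bond to make in `C[C:9]#[N+:6][C-:7](c1ccc(Br)cc1)[CH:5]=[CH2:8]>>C[C:9]1=[N:6][C:7](c2ccc(Br)cc2)=[CH:5][CH2:8]1` is C9-C8, and no bond breaks outright. Reading the left side: C9 carries the methyl group and is drawn triply bonded to N6, which bears the plus charge. N6 is joined to C7, which bears the minus charge and the para-bromophenyl group. C7 also holds the vinyl group, with C8 as its methylene end. Across the arrow, C9-N6 goes from triple to double as drawn, C5-C8 drops to a single bond and C7-C5 rises to a double bond. The product is a neutral five-membered ring.

The step drawn here, read from left to right, is a 1,5-electrocyclisation of a C-vinyl nitrile ylide.

Note to self: one saddle point here, and several numbers that each go by the name of barrier. How high is it? How far does the number move when the kind of energy changes, when the level changes, when a solvent continuum comes in? And where does the step end up?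

Convention, to keep straight later: barriers are counted from the reactant at its lowest located minimum; unless something else is named they are given in electronic energy, in the gas phase, at ωB97M-V/def2-TZVP//B3LYP-D3(BJ)/def2-SVP. Starting from the bare electronic energy, the calculation gives a barrier in electronic energy above the reactant at its lowest located minimum at ωB97M-V/def2-TZVP//B3LYP-D3(BJ)/def2-SVP in the gas phase that comes to 8.9 kcal/mol.

Now up the ladder of energy kinds. Zero-point energy is the next rung, and there the step has a barrier in electronic energy with zero-point energy above the reactant at its lowest located minimum at ωB97M-V/def2-TZVP//B3LYP-D3(BJ)/def2-SVP in the gas phase that comes to 8.4 kcal/mol. Going from electronic energy to electronic energy with zero-point energy at B3LYP-D3(BJ)/def2-SVP in the gas phase moves the barrier, counted from the reactant at its lowest located minimum, by 0.5 kcal/mol, which counts as about the same. Enthalpy comes next, and for it the step shows a barrier in enthalpy above the reactant at its lowest located minimum at ωB97M-V/def2-TZVP//B3LYP-D3(BJ)/def2-SVP in the gas phase that comes to 7.7 kcal/mol. Going from electronic energy to enthalpy at B3LYP-D3(BJ)/def2-SVP in the gas phase lowers the barrier, counted from the reactant at its lowest located minimum, by 1.2 kcal/mol. The harmonic free energy gives this step a barrier in free energy (harmonic, 1 atm) above the reactant at its lowest located minimum at ωB97M-V/def2-TZVP//B3LYP-D3(BJ)/def2-SVP in the gas phase that comes to 9.7 kcal/mol. Going from electronic energy to free energy (harmonic, 1 atm) at B3LYP-D3(BJ)/def2-SVP in the gas phase moves the barrier, counted from the reactant at its lowest located minimum, by 0.8 kcal/mol, which counts as about the same.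

The treatment of low modes after Grimme puts each vibration's entropy between that of a harmonic oscillator and that of a free rotor, the softer the vibration the closer to the rotor, while zero-point energy and enthalpy stay harmonic. Under that treatment the step has a barrier in free energy (low modes after Grimme, 1 atm) above the reactant at its lowest located minimum at ωB97M-V/def2-TZVP//B3LYP-D3(BJ)/def2-SVP in the gas phase that comes to 9.3 kcal/mol. Going from electronic energy to free energy (low modes after Grimme, 1 atm) at B3LYP-D3(BJ)/def2-SVP in the gas phase moves the barrier, counted from the reactant at its lowest located minimum, by 0.4 kcal/mol, which counts as about the same. The standard state is the remaining switch, and the step then shows a barrier in free energy (harmonic, 1 M) above the reactant at its lowest located minimum at ωB97M-V/def2-TZVP//B3LYP-D3(BJ)/def2-SVP in the gas phase that comes to 9.7 kcal/mol, and also a barrier in free energy (low modes after Grimme, 1 M) above the reactant at its lowest located minimum at ωB97M-V/def2-TZVP//B3LYP-D3(BJ)/def2-SVP in the gas phase that comes to 9.3 kcal/mol.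

Next, the same geometries at other levels. With the saddle point and the minima on both sides kept as optimised at B3LYP-D3(BJ)/def2-SVP, the barrier in electronic energy above the reactant at its lowest located minimum in the gas phase comes to 11.4 kcal/mol at B3LYP-D3(BJ)/def2-SVP, 10.9 kcal/mol at B3LYP/6-31G(d), 11.3 kcal/mol at ωB97X-D/def2-SVP and 8.9 kcal/mol at ωB97M-V/def2-TZVP. Two of those deserve a separate note, each set against the level of the geometry. In electronic energy in the gas phase, the change from B3LYP-D3(BJ)/def2-SVP to B3LYP/6-31G(d)//B3LYP-D3(BJ)/def2-SVP moves the barrier, counted from the reactant at its lowest located minimum, by 0.5 kcal/mol, which counts as about the same. In electronic energy in the gas phase, the change from B3LYP-D3(BJ)/def2-SVP to ωB97X-D/def2-SVP//B3LYP-D3(BJ)/def2-SVP moves the barrier, counted from the reactant at its lowest located minimum, by 0.1 kcal/mol, which counts as about the same.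

Solvent goes in the notes at the end, one solvent at a time, two continuum models each. Going from the gas phase to a conductor-like polarizable continuum model of acetonitrile at B3LYP-D3(BJ)/def2-SVP, in electronic energy, moves the barrier, counted from the reactant at its lowest located minimum, by 0.3 kcal/mol, which counts as about the same, and going from the gas phase to the SMD (solvation model based on density) continuum model of acetonitrile at B3LYP-D3(BJ)/def2-SVP, in electronic energy, moves the barrier, counted from the reactant at its lowest located minimum, by 0.4 kcal/mol, which counts as about the same. For the other solvent, going from the gas phase to a conductor-like polarizable continuum model of toluene at B3LYP-D3(BJ)/def2-SVP, in electronic energy, moves the barrier, counted from the reactant at its lowest located minimum, by 0.1 kcal/mol, which counts as about the same, and going from the gas phase to the SMD (solvation model based on density) continuum model of toluene at B3LYP-D3(BJ)/def2-SVP, in electronic energy, moves the barrier, counted from the reactant at its lowest located minimum, by 0.1 kcal/mol, which counts as about the same.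

Where does the step lead, then? The step has a reaction energy in electronic energy between the minima at the two ends of the path at B3LYP-D3(BJ)/def2-SVP in the gas phase that comes to -43.2 kcal/mol. It also has a reaction energy in electronic energy between the minima at the two ends of the path at ωB97M-V/def2-TZVP//B3LYP-D3(BJ)/def2-SVP in the gas phase that comes to -52.3 kcal/mol.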